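The bonds to be made and broken can be read off the reaction as drawn: `COc1ccc([C:8]2=[CH:1][CH2:7][N:9]=[N:4][CH2:6]2)cc1>>COc1ccc([C:8]([CH:1]=[CH2:7])=[CH2:6])cc1.[N:9]#[N:4]`.

Which bonds break? Two do, C7-N9 and C6-N4. The reactant `COc1ccc([C:8]2=[CH:1][CH2:7][N:9]=[N:4][CH2:6]2)cc1` is a six-membered ring with the atoms in the order C8, C1, C7, N9, N4, C6. N9 and N4 stand next to each other in it, joined by a double bond. C7 and C6 are methylene carbons, one on each side of that nitrogen pair. With both links to carbon gone, the ring is open and N9 and N4 leave as dinitrogen, `N#N`.

What is made? No new bond joins atoms that stood apart in the ring. Three bonds already present rise in order instead. N4-N9 rises to a triple bond. C7-C1, single as drawn in the ring, rises to a double bond. C8-C6, also single as drawn, rises to a double bond.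

What becomes of the double bond in the ring? C1-C8 drops to a single bond. The carbons C6, C8, C1 and C7 now form an open chain with a double bond at each end and a single bond in the middle: the diene `C=CC(=C)c1ccc(OC)cc1`. Its two methylene ends are the carbons that held the nitrogens.

Where does the aryl group stand? C8 carries a phenyl ring with a methoxy group at the para position. That group stays on C8, which becomes an inner carbon of the diene, and none of its bonds are among those that change. C1 carries one hydrogen in both structures.

How high is the saddle point? All six changes belong to one step, with one saddle point between the reactant and the two products.

Each number in a solvent rests on single points at the gas-phase geometries, in electronic energy at B3LYP-D3(BJ)/def2-SVP, and is set against the gas phase; the barrier is counted from the minimum at the reactant end of the path; up to 0.5 kcal/mol counts as about the same.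

For the extrusion of dinitrogen, the calculation finds a barrier of 10.4 kcal/mol in the gas phase.

Acetonitrile raises the barrier by 2.1 kcal/mol in the conductor-like model and raises it by 2.9 kcal/mol in SMD.

Toluene raises the barrier by 1.2 kcal/mol in the conductor-like model and raises it by 1.7 kcal/mol in SMD.

Acetonitrile leaves the barrier 0.9 kcal/mol above where toluene leaves it, both in the conductor-like model.

The charges are IAO charges.

The labelled atoms are the ring carbons C1, C6, C7 and C8 and the ring nitrogens N4 and N9 as drawn; at them C7-N9 and C6-N4 break, C7-C1 rises to a double bond, C8-C6 rises to a double bond, N4-N9 rises to a triple bond, and C1-C8 drops to a single bond.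

At the transition state the labelled atoms bear about as much charge, signs aside, as at the reactant end of the path.

Take 100 steps computed alike whose labelled atoms bear about as much charge, signs aside, at the transition state: acetonitrile in the conductor-like model lowers the barrier in 48 of them, leaves it about the same in 35 and raises it in 17; this step is among the 17 with the higher barrier; in SMD acetonitrile raises this step's barrier.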